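The bonds to be broken in `O=[C:3]1[CH2:9][C:8](c2cccc(F)c2)=[C:1](Cl)[CH2:2][O:5]1>>O=[C:3]=[O:5].Fc1cccc([C:8](=[CH2:9])[C:1](Cl)=[CH2:2])c1` are C9-C3 and C2-O5, and no bond forms between atoms that are unconnected in the reactant.

As drawn, from left to right, this step is a retro-hetero-Diels-Alder loss of carbon dioxide from a 3,6-dihydro-2-pyranone to a diene.

The reactant `O=[C:3]1[CH2:9][C:8](c2cccc(F)c2)=[C:1](Cl)[CH2:2][O:5]1` is a six-membered ring of five carbons and one oxygen. Starting from the ring oxygen O5, the next atom is C3, which carries the exocyclic carbonyl oxygen and makes up the ester group with O5. C9 is a methylene group joining C3 to C8. C8 and C1 share the one carbon-carbon double bond of the ring, and C2 is another methylene group, joining C1 back to O5. Two substituents stand on that double bond: C8 bears a phenyl ring with a fluorine meta to the point of attachment, and C1 bears a chlorine. The ring opens at two places, and C3 leaves with both of its oxygens. The carbons C9, C8, C1 and C2 stay joined as an open chain. Along that chain, C9-C8 rises to a double bond and C1-C2 rises to a double bond, while C8-C1 drops to a single bond. In the departing fragment, O5-C3 rises to a double bond, and C3 now bears two double bonds to oxygen. In the diene, C9 and C2 are terminal methylene groups, and the aryl group and the chlorine remain on C8 and C1.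

Gas phase, electronic energies, barriers from the reactant at its lowest located minimum; the geometries come from B3LYP-D3(BJ)/def2-SVP.

This step's barrier is 41.0 kcal/mol at B3LYP/def2-SVP and 39.5 kcal/mol at B3LYP-D3(BJ)/def2-SVP: it moves by -1.5 kcal/mol.

The class's own record, 476 steps computed alike: a median move of -1.0 kcal/mol, eight of ten from -1.7 kcal/mol to -0.1 kcal/mol: this step lies inside that span.

A next step of this class computed alike: its barrier at B3LYP/def2-SVP plus the class's median, give or take 0.9 kcal/mol, is what to expect at B3LYP-D3(BJ)/def2-SVP: it held in eight of ten or more of these steps.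

For this step the sum is 40.0 kcal/mol and the barrier at B3LYP-D3(BJ)/def2-SVP 39.5 kcal/mol: 0.5 kcal/mol apart, within the allowance.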